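The first thought on seeing the structures goes to the drawing itself: `O=[N+](c1c(CO)nc2c([cH:1][c:5]([cH:4]n12)Cl)Sc1ccc(Cl)cc1)[O-].[CH3:6]>>n1c(c([N+]([O-])=O)n2c1C(=[CH:1][C:5](Cl)[C@H:4]2[CH3:6])Sc1ccc(cc1)Cl)CO`. The change drawn is an addition of a small carbon radical to a carbon of a six-membered aromatic ring. The substrate fuses a five-membered ring, which bears the nitro group and a hydroxymethyl group, to a six-membered ring. Chlorine stands on C5, and C4 is bonded to the bridgehead nitrogen.

The forecaster reasoned that the methyl radical would attack C4 and make it tetrahedral. It expected the unpaired electron to be left on C5 and to spread through C1 and the conjugated system beyond. The only cost should be a partial loss of aromatic character, and that cost should be offset by the forming bond. The forecaster judged the six-membered ring to be much less aromatic than benzene. The nitro group and the ring nitrogens should draw electron density away, and a mildly nucleophilic methyl radical should profit slightly from that. Chlorine on C5 should stabilise the developing radical, and the sulfur substituent should let the spin spread further. The forecaster argued from methyl addition to benzene as its reference. It expected the weaker aromatic character and the favourable polarity to bring the barrier below that reference. The nitro group should hinder the approaching methyl group and give some of that saving back. The forecaster concluded that the step should be clearly exothermic. It also concluded that the transition state should be early, with a long forming bond.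

Gas-phase electronic energy is meant, counted from the separated molecules. The origin of energies and geometries is a neural network potential, OrbMol v2. The addition to C4 has a barrier of 2.5 kcal/mol. The blind guess of 6.0 kcal/mol for the barrier was 3.5 kcal/mol too high. The step as drawn carries a reaction energy of -37.4 kcal/mol between the separated, relaxed molecules of both sides. The barrier belongs to a single initial conformer.

Now the geometry. In the ring, the optimised structures have C5-C4 of length 1.36 Å in the path's first minimum, C5-C4 measuring 1.38 Å in the transition state and C5-C4 measuring 1.50 Å at the end of the path. The neighbouring ring bond has C1-C5 measuring 1.41 Å at the path's start, C1-C5 measuring 1.40 Å at the transition state and C1-C5 measuring 1.35 Å at the product end of the path. The new bond shows a C4-C6 length of 1.53 Å at the path's product end. The saddle point has C4-C6 of length 2.33 Å in the transition state. The forecast of 2.28 Å for C4-C6 proved 0.05 Å too short. The potential aims to copy ωB97M-V with def2-TZVPD. To agree with DFT on like steps, the energy of the separated reactants was raised by four tenths of a kcal/mol.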